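Begin at the reactant end of the path, and trust only what is drawn. The step is `CO/[C:3](=[N:8]\C)[N-:4][N+:5]#[C:7]c1ccccc1Cl>>CO[c:3]1[n:8](C)[c:7](-c2ccccc2Cl)[n:5][n:4]1`. The step drawn here, read from left to right, is a ring closure of an N-imidoyl nitrile imine to a 4H-1,2,4-triazole.

Read the left side atom by atom. C3 carries the methoxy group and has two nitrogen neighbours: N8, joined to it by a double bond and bearing a methyl group, and N4, joined to it by a single bond and carrying a formal negative charge. N4 is bonded to N5, which carries a formal positive charge. N5 is triple-bonded to C7, and C7 bears the chlorophenyl ring. On this side C7 and N8 share no bond.

Now the right side. The product as drawn holds a new ring bearing the chlorophenyl ring as a substituent. The atoms of the new ring, in order, are C3, N8, C7, N5 and N4. The methoxy group remains on C3, the methyl group on N8 and the chlorophenyl ring on C7, and the formal charges are gone. One bond forms as drawn, C7-N8, and no bond breaks. The others join atoms that are already neighbours: N4-C3 gains double-bond character, C3-N8 drops to a single bond, and C7-N5, drawn triple on the left, is a ring bond on the right.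

Terms need fixing ahead of any number: energies are given in electronic energy at B3LYP-D3(BJ)/def2-SVP in the gas phase and a barrier is counted from the minimum at the reactant end of the path, unless something else is named. The bond orders are of Wiberg's kind, in the IAO basis. Along the path the bonds change in one stage.

Take C7 and N8. What separates them at the opening of the stretch in which the bonds change, and what is the energy there? 2% of the way along the stretch of the path in which the bonds change, the electronic energy at B3LYP-D3(BJ)/def2-SVP in the gas phase lies 5.6 kcal/mol above the minimum at the reactant end of the path; C7-N8 measures 2.60 Å (bond order 0.10).

Where, then, does the transition state lie? 19% of the stretch of the path in which the bonds change lies before the transition state.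

How high is it? The calculation puts the climb at a 6.3 kcal/mol barrier at B3LYP-D3(BJ)/def2-SVP in the gas phase, in electronic energy, above the minimum at the reactant end of the path, beside a 5.2 kcal/mol barrier at ωB97M-V/def2-TZVP//B3LYP-D3(BJ)/def2-SVP in the gas phase, in electronic energy, above the minimum at the reactant end of the path.

How far has the forming bond C7-N8 come at that saddle point? Early or late is judged here by the bond order: the forming bond has come 13% of its way at the transition state (early under 40%, late over 60%), which makes it early; the place on the way, in per cent of the stretch, is a second measure.

A sceptic asks for one point more. What do C7 and N8 show once the transition state lies behind? 25% of the way along the stretch of the path in which the bonds change, the electronic energy at B3LYP-D3(BJ)/def2-SVP in the gas phase lies 6.2 kcal/mol above the minimum at the reactant end of the path; C7-N8 measures 2.36 Å (bond order 0.24). From the point at 25% of that stretch the energy has 53.5 kcal/mol yet to fall to the minimum at the product end of the path. The calculation gives a -47.3 kcal/mol reaction energy at B3LYP-D3(BJ)/def2-SVP in the gas phase, in electronic energy, between the minima at the two ends of the path. B3LYP-D3(BJ)/def2-SVP puts this step's reaction energy too high: on the same geometries ωB97M-V/def2-TZVP gives -56.3 kcal/mol.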